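Which bonds have to be made and which broken in `CC1C[CH:9](C)[CH:2]1[OH:3].[NH:8]=[CH2:6]>>CC(C[CH:9](C)[CH2:6][NH2:8])[CH:2]=[O:3]`? C9-C6 and N8-H3 form; C9-C2 and O3-H3 break. C2-O3 rises to a double bond and C6-N8 drops to a single bond. Steps of two public data sets, computed anew, with the same pattern of forming, breaking and order-changing bonds between the same elements make up its class.

What are the two molecules? `CC1C[CH:9](C)[CH:2]1[OH:3]` is a cyclobutanol: its four-membered carbon ring holds C2, C9, a methylene carbon and a further ring carbon that carries a methyl group. `[CH2:6]=[NH:8]` is methanimine, with a double bond between C6 and N8; C6 carries two hydrogens and N8 carries one.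

What sits at the reacting atoms? C2 bears the hydroxyl group, made up of O3 and its hydrogen H3, and one hydrogen of its own. Its two ring neighbours are C9 and the methyl-bearing ring carbon. C9 bears a methyl group and one hydrogen, and its other ring neighbour is the methylene carbon. Both ring carbons beside C2 thus carry a methyl group. The imine has nothing but hydrogen on C6 and N8.

How are the reacting atoms linked at the saddle point? C9, C2, O3, H3, N8 and C6 form a ring of six atoms there: C9 joined to C2, C2 to O3, O3 to H3, the former H3 to N8, N8 to C6, and C6 back to C9.

What is new in the product? With C9-C2 broken, the four-membered ring is gone, and `CC([CH:2]=[O:3])C[CH:9](C)[CH2:6][NH2:8]` is an open chain. C2 is now an aldehyde carbon bearing one hydrogen. C9 now bears C6 as a methylene group, and N8 is the nitrogen of a primary amine, with the former H3 as one of its two hydrogens.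

Gas phase, electronic energies, barriers from the separated molecules; the geometries come from B3LYP-D3(BJ)/def2-SVP.

Between M06-2X/def2-TZVP and ωB97M-V/def2-TZVP this step's barrier moves by +1.5 kcal/mol: from 42.2 kcal/mol to 43.7 kcal/mol. Of its class 130 steps are computed alike: for them that move has a median of +0.6 kcal/mol, and eight of ten lie between -0.6 kcal/mol and +1.4 kcal/mol: this step lies over the upper end of that span. A next step of this class computed alike: its barrier at M06-2X/def2-TZVP plus the class's median, give or take 1.2 kcal/mol, is what to expect at ωB97M-V/def2-TZVP: it held in eight of ten or more of these steps. For this step the sum is 42.8 kcal/mol and the barrier at ωB97M-V/def2-TZVP 43.7 kcal/mol: 0.9 kcal/mol apart, within the allowance; the allowance is the longer of the span's two sides, so a step beyond the span's nearer end can still lie within the allowance; with nothing added the two barriers lie 1.5 kcal/mol apart; this step is itself among the 130 steps counted.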